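How high is the barrier of this step, and how far does the number differ from one level of theory to the next?

Let us begin with what stands on the reacting atoms, so here is the step as drawn: `FC(F)(F)[C:2]([CH:5]=[CH2:8])=[CH2:9].CC/[CH:6]=[N:1]/C>>CC[C@@H:6]1[CH2:8][CH:5]=[C:2](C(F)(F)F)[CH2:9][N:1]1C`. In the diene `[CH2:8]=[CH:5][C:2](=[CH2:9])C(F)(F)F`, the trifluoromethyl group sits on C2, and C2 also carries the methylene end C9 through a double bond. C5, joined to C2 by a single bond, carries one hydrogen and is double-bonded to the other methylene end, C8. In `CC/[CH:6]=[N:1]/C`, a double bond joins C6 and N1. C6 bears the ethyl group and one hydrogen, and N1 bears the methyl group.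

As drawn, from left to right, this step is a hetero-Diels-Alder reaction of a diene with a heterodienophile.

Two bonds form: C8-C6 and C9-N1. In the drawn product, C5-C2 rises to a double bond, while C8-C5, C2-C9 and C6-N1 each drop to a single bond. At the saddle point the reacting atoms form a ring of six atoms, and the shape is endo, with the ethyl group as the reference.

The saddle point and the minima on both sides were optimised at B3LYP-D3(BJ)/def2-SVP, and each other level here is a single point on those geometries. That leaves three questions. How high is the barrier at the level of the geometry? What does each other level give? How far does each of those numbers stand from the first?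

Unless something else is named, an energy here is an electronic energy at B3LYP-D3(BJ)/def2-SVP in the gas phase and a barrier is counted from the separated molecules.

The step carries a barrier of 16.4 kcal/mol in electronic energy above the separated molecules at B3LYP-D3(BJ)/def2-SVP in the gas phase. One single point returns a barrier of 26.4 kcal/mol in electronic energy above the separated molecules at B3LYP/6-31G(d)//B3LYP-D3(BJ)/def2-SVP in the gas phase. A second yields a barrier of 20.7 kcal/mol in electronic energy above the separated molecules at B3LYP-D3(BJ)/def2-TZVP//B3LYP-D3(BJ)/def2-SVP in the gas phase. A third comes to a barrier of 19.1 kcal/mol in electronic energy above the separated molecules at ωB97X-D/def2-SVP//B3LYP-D3(BJ)/def2-SVP in the gas phase. The fourth arrives at a barrier of 20.4 kcal/mol in electronic energy above the separated molecules at M06-2X/6-311+G(d,p)//B3LYP-D3(BJ)/def2-SVP in the gas phase.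

Now the step as a whole, from one side to the other. It has a -36.0 kcal/mol reaction energy in electronic energy between the separate, relaxed molecules of the two sides at B3LYP-D3(BJ)/def2-SVP in the gas phase. The next two single points return a -25.1 kcal/mol reaction energy in electronic energy between the separate, relaxed molecules of the two sides at B3LYP/6-31G(d)//B3LYP-D3(BJ)/def2-SVP in the gas phase, and then a -27.8 kcal/mol reaction energy in electronic energy between the separate, relaxed molecules of the two sides at B3LYP-D3(BJ)/def2-TZVP//B3LYP-D3(BJ)/def2-SVP in the gas phase. The remaining two give a -43.8 kcal/mol reaction energy in electronic energy between the separate, relaxed molecules of the two sides at ωB97X-D/def2-SVP//B3LYP-D3(BJ)/def2-SVP in the gas phase, and then a -36.7 kcal/mol reaction energy in electronic energy between the separate, relaxed molecules of the two sides at M06-2X/6-311+G(d,p)//B3LYP-D3(BJ)/def2-SVP in the gas phase.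

Back to the barrier, then, and to the distance of each single point from the level of the geometry. Going from B3LYP-D3(BJ)/def2-SVP to B3LYP/6-31G(d)//B3LYP-D3(BJ)/def2-SVP, in electronic energy in the gas phase, raises the barrier, counted from the separated molecules, by 10.0 kcal/mol. Next, going from B3LYP-D3(BJ)/def2-SVP to B3LYP-D3(BJ)/def2-TZVP//B3LYP-D3(BJ)/def2-SVP, in electronic energy in the gas phase, raises the barrier, counted from the separated molecules, by 4.3 kcal/mol. Then, going from B3LYP-D3(BJ)/def2-SVP to ωB97X-D/def2-SVP//B3LYP-D3(BJ)/def2-SVP, in electronic energy in the gas phase, raises the barrier, counted from the separated molecules, by 2.7 kcal/mol. Finally, going from B3LYP-D3(BJ)/def2-SVP to M06-2X/6-311+G(d,p)//B3LYP-D3(BJ)/def2-SVP, in electronic energy in the gas phase, raises the barrier, counted from the separated molecules, by 4.0 kcal/mol.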